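`CO[C:8](=O)[C@:1]1(C)[CH:5]=[CH:4][CH:6]=[C:9]1COC(C)=O`

C8-C5 has to be made and C8-C1 has to be broken in this reaction: `CO[C:8](=O)[C@:1]1(C)[CH:5]=[CH:4][CH:6]=[C:9]1COC(C)=O>>CO[C:8](=O)[C@H:5]1[C:1](C)=[C:9](COC(C)=O)[CH:6]=[CH:4]1`.

The step drawn here, read from left to right, is a [1,5]-sigmatropic shift of an acyl group around a cyclopentadiene ring.

Reactant, atom by atom. It is a cyclopentadiene, its ring is five-membered as drawn, and it holds no other ring. Walking round that ring: C1, C5, C4, C6, C9, and back to C1. C1 is the saturated ring carbon, quaternary as drawn, and it carries a methyl group and a methyl ester group. C8 is the carbonyl carbon of that ester, and the ester hangs on the ring through C8 alone, so the acyl group that moves is this methoxycarbonyl group. The double bonds of the reactant are drawn between C5 and C4 and between C6 and C9. C5, C4 and C6 each carry one hydrogen. C9 carries an acetoxymethyl group: a methylene joined to the oxygen of an acetate.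

So C1 has two ring neighbours: C5 with its hydrogen, and C9 with the acetoxymethyl group. The new bond C8-C5 goes to the hydrogen-bearing neighbour.

Product, read the same way. It is an isomer of the reactant and again a cyclopentadiene. C5 is now the saturated ring carbon, and it carries the methyl ester group and its one hydrogen. C1 keeps its methyl group and C9 keeps its acetoxymethyl group, and both of these carbons are now part of a ring double bond. C4 and C6 each still carry one hydrogen.

Now the bookkeeping for the ring. One bond forms, C8-C5, and one breaks, C8-C1. Four ring bonds change their order as well. C1-C9 rises to a double bond, and C4-C6 rises to a double bond. C5-C4 drops to a single bond, and C6-C9 drops to a single bond. The methoxy group and the carbonyl oxygen stay on C8, and nothing within the acetate changes. C1 is a stereocentre in the reactant and C5 is one in the product, each drawn with a defined configuration.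

A bond's progress is the share made of its change in Wiberg bond order from end to end of the path; the energies, electronic, in the gas phase, at B3LYP-D3(BJ)/def2-SVP, count from the minimum at the reactant end of the path. The barrier comes to 26.6 kcal/mol, the reaction energy to +0.4 kcal/mol. The saddle point has C8-C5 at 1.90 Å (bond order 0.43) and C8-C1 at 1.89 Å (bond order 0.42). On the mean the two forming and breaking bonds have come 50% of their way at the saddle point; the 97 steps of its class computed alike show a median of 50%, eight of ten between 48% and 52%: this step lies inside that span. Cut in two at their median reaction energy, -1.7 kcal/mol, these steps stand so: the half with the lower reaction energies has its saddle points at a median of 49%, the other half at 50%: within a point of each other: in this class the two halves do not part; this step is of the half with the higher reaction energies. Three classes, computed alike and ordered by their median reaction energies, each with that median and, behind it, the median of how far the bonds have come at its saddle points: 102 steps of the kind a [4+2] cycloaddition of an alpha-oxoketene with an alkyne to a 4H-pyran-4-one: -58.8 kcal/mol, 24%; 371 steps of the kind a [2+2] cycloaddition of a ketene with a carbonyl compound to a beta-lactone: -30.4 kcal/mol, 34%; this step's own class, 97 steps: -1.7 kcal/mol, 50%. A next step of this step's class has 2 points to allow for around the class's median: eight of ten or more of its steps keep within that.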